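The step is drawn as `FC(F)(F)O[C:7](/[CH:1]=[CH:6]/CCCC[CH:8]=[CH2:2])=[CH2:5]>>FC(F)(F)O[C:7]1=[CH:1][C@H:6]2CCCC[C@H:8]2[CH2:2][CH2:5]1`. A trifluoromethoxy group sits on C7, bound through its oxygen. C7 has two carbon neighbours in the chain: C5, a methylene end joined to C7 by a double bond, and C1, which bears one hydrogen. C1 is joined by a double bond to C6, which bears one hydrogen and the tether. The tether is a chain of four methylene groups running from C6 to C8. C8 bears one hydrogen and is joined by a double bond to C2, another methylene end. The reactant is an open-chain triene: C5, C7, C1 and C6 make up a conjugated diene with the oxygen substituent on the inner carbon C7, and C8 and C2 make up a monosubstituted alkene at the other end of the tether. As drawn, from left to right, this step is an intramolecular Diels-Alder reaction. The diene termini are C5 and C6, and the alkene carbons are C8 and C2. C6-C8 forms, linking the tethered diene terminus to the inner alkene carbon. C5-C2 forms, linking the two methylene ends. C1-C7 rises to a double bond. C6-C1 drops to a single bond, C7-C5 drops to a single bond and C8-C2 drops to a single bond. The product `FC(F)(F)O[C:7]1=[CH:1][C@H:6]2CCCC[C@H:8]2[CH2:2][CH2:5]1` has a new six-membered ring of C7, C1, C6, C8, C2 and C5, fused along C6-C8 to another six-membered ring closed by the tether. In it C7 still bears the trifluoromethoxy group and is doubly bound to C1, C6 and C8 are ring-fusion carbons with one hydrogen each, and C2 and C5 are adjacent ring methylene groups. Counted from the reactant at its lowest located minimum: electronic energies, gas phase, geometries from B3LYP-D3(BJ)/def2-SVP throughout. At B3LYP-D3(BJ)/def2-SVP this step's barrier is 18.3 kcal/mol, at ωB97M-V/def2-TZVP 25.2 kcal/mol: a move by +6.9 kcal/mol. Its class, 329 steps computed alike, has a median of +5.0 kcal/mol for that change, with eight of ten from +4.1 kcal/mol to +6.1 kcal/mol: this step lies over the upper end of that span. A next step of this class computed alike: its barrier at B3LYP-D3(BJ)/def2-SVP plus the class's median, give or take 1.1 kcal/mol, is what to expect at ωB97M-V/def2-TZVP: it held in eight of ten or more of these steps. This step's own sum, 23.3 kcal/mol, misses its barrier at ωB97M-V/def2-TZVP by 1.9 kcal/mol: more than the allowance.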